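Start from the two molecules as drawn. In `C/[N+:8]([CH2-:9])=[CH:7]\C#N` the nitrogen N8 carries a formal positive charge and a methyl group. On one side of it stands C9, a methylene end with a formal negative charge. On the other side stands C7, which is drawn with a double bond to N8 and bears a cyano group and one hydrogen. The partner is `COC(=O)[CH:6]=[CH2:2]`. Its double bond joins C2, a methylene end, to C6, and C6 carries the methyl ester group.

The product is `COC(=O)[C@H:6]1[CH2:9][N:8](C)[C@@H:7](C#N)[CH2:2]1`. Its ring has five members. C7 is now joined to C2 and C9 to C6, so the carbon with the cyano group has met the unsubstituted end of the alkene, and the methylene end next to nitrogen has met the carbon with the ester. Two bonds form, C7-C2 and C9-C6. C2-C6 and C7-N8 each drop to a single bond. The transition state found for this path has the endo shape, with the ester s-cis.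

Several things are open. How high is the climb? Where on the path does the transition state lie? How far has each new bond come at the points that can be inspected, and does an intermediate interrupt the path?

Two conventions come ahead of any figure. For the energies, the level is B3LYP-D3(BJ)/def2-SVP in the gas phase and the energies are given in electronic energy, unless something else is named; a barrier is counted from the complex of the two partners. For the bonding, charges are IAO charges and bond orders are Wiberg bond orders in the IAO basis.

Where do the four carbon atoms stand near the reactant end of the stretch? In the calculation, at 2% of the stretch of the path in which the bonds change the electronic energy at B3LYP-D3(BJ)/def2-SVP in the gas phase is 0.6 kcal/mol above the complex of the two partners, with C7-C2 at 2.60 Å (bond order 0.14), C9-C6 at 2.75 Å (0.09).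

What does the climb come to? The saddle point stands for a 1.7 kcal/mol barrier in electronic energy above the complex of the two partners at B3LYP-D3(BJ)/def2-SVP in the gas phase. A second level on the same geometry yields a 2.2 kcal/mol barrier in electronic energy above the complex of the two partners at ωB97M-V/def2-TZVP//B3LYP-D3(BJ)/def2-SVP in the gas phase.

Where is this saddle point located on the path? By the computed bond orders, the transition state lies at 27% of the stretch of the path in which the bonds change, and judged by how far the bond changes have come, the transition state is early.

Is there a resting place between the reactants and the ring? According to the computed profile, the path runs in one stage.

When does each new bond reach its midpoint? Followed along the path, C7-C2 is half changed at 46% of the stretch of the path in which the bonds change, while C9-C6 is half changed at 57% of that stretch.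

What remains is the product end, where the thing to look at is the two new ring bonds and the energy that goes with them. There, at 96% of the stretch of the path in which the bonds change the electronic energy at B3LYP-D3(BJ)/def2-SVP in the gas phase is 33.8 kcal/mol below the complex of the two partners, with C7-C2 at 1.63 Å (bond order 0.92), C9-C6 at 1.76 Å (0.85).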